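Two bonds have to be made in `C=C/C=C/[c:2]1o[cH:4][cH:3][cH:8]1.CCC[CH:9]=[O:1]>>C=C/C=C/[C@:2]12O[C@H:4]([CH:3]=[CH:8]1)[O:1][C@H:9]2CCC`: C2-C9 and C4-O1. Nothing comes apart outright. C9-O1 drops to a single bond. C2-C8 drops to a single bond, and so does C3-C4. C3-C8 rises to a double bond.

I read the partners. The furan ring carries the dienyl chain on C2. C4 is the ring carbon on the other side of the ring oxygen. The aldehyde carbon C9 carries the propyl group. So C2 takes C9, C4 takes O1, and the ring oxygen ends up as a bridge between C2 and C4.

As drawn, from left to right, this step is a hetero-Diels-Alder reaction of a diene with a heterodienophile.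

Now I fix the ground. The saddle point and the minima on both sides were optimised at B3LYP-D3(BJ)/def2-SVP. Every other level here is a single point on those geometries. At the saddle point the reacting atoms form a ring of six atoms, and the transition state is exo, with propyl as the reference group.

How high is the barrier at the geometry's own level? How far does that number differ at each other level? And what of the reaction energy?

The setting, unless another is named: electronic energy, B3LYP-D3(BJ)/def2-SVP, the gas phase, with a barrier measured from the separated molecules. For this step the calculation arrives at a 29.1 kcal/mol barrier in electronic energy above the separated molecules at B3LYP-D3(BJ)/def2-SVP in the gas phase. Between the two sides I note a reaction energy that comes to 12.9 kcal/mol in electronic energy between the separate, relaxed molecules of the two sides at B3LYP-D3(BJ)/def2-SVP in the gas phase.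

I go through the other levels one name at a time. I start with the one that keeps this basis set. The climb comes out as a 36.9 kcal/mol barrier in electronic energy above the separated molecules at B3LYP/def2-SVP//B3LYP-D3(BJ)/def2-SVP in the gas phase. With B3LYP-D3(BJ)/def2-SVP as the reference, B3LYP/def2-SVP//B3LYP-D3(BJ)/def2-SVP gives a barrier, counted from the separated molecules, that is 7.8 kcal/mol higher, in electronic energy in the gas phase. The two sides stand at a reaction energy that comes to 20.7 kcal/mol in electronic energy between the separate, relaxed molecules of the two sides at B3LYP/def2-SVP//B3LYP-D3(BJ)/def2-SVP in the gas phase.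

Next I change the basis set. Here the step costs a 32.2 kcal/mol barrier in electronic energy above the separated molecules at B3LYP-D3(BJ)/def2-TZVP//B3LYP-D3(BJ)/def2-SVP in the gas phase. With B3LYP-D3(BJ)/def2-SVP as the reference, B3LYP-D3(BJ)/def2-TZVP//B3LYP-D3(BJ)/def2-SVP gives a barrier, counted from the separated molecules, that is 3.1 kcal/mol higher, in electronic energy in the gas phase. The two sides stand at a reaction energy that comes to 17.0 kcal/mol in electronic energy between the separate, relaxed molecules of the two sides at B3LYP-D3(BJ)/def2-TZVP//B3LYP-D3(BJ)/def2-SVP in the gas phase.

I keep that basis set and change the functional. The climb now reads as a 31.7 kcal/mol barrier in electronic energy above the separated molecules at ωB97X-D/def2-TZVP//B3LYP-D3(BJ)/def2-SVP in the gas phase. With B3LYP-D3(BJ)/def2-SVP as the reference, ωB97X-D/def2-TZVP//B3LYP-D3(BJ)/def2-SVP gives a barrier, counted from the separated molecules, that is 2.6 kcal/mol higher, in electronic energy in the gas phase. For the two sides I note a reaction energy that comes to 10.5 kcal/mol in electronic energy between the separate, relaxed molecules of the two sides at ωB97X-D/def2-TZVP//B3LYP-D3(BJ)/def2-SVP in the gas phase.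

One name remains. The step costs a 28.1 kcal/mol barrier in electronic energy above the separated molecules at M06-2X/6-311+G(d,p)//B3LYP-D3(BJ)/def2-SVP in the gas phase. Its two sides stand at a reaction energy that comes to 7.2 kcal/mol in electronic energy between the separate, relaxed molecules of the two sides at M06-2X/6-311+G(d,p)//B3LYP-D3(BJ)/def2-SVP in the gas phase.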